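Question: what path does the step `[H]/N=[C:2](/[CH:4]=[CH:5]\C)[CH:1](O)O>>C[CH:5]([CH:4]=[C:2]=N)[CH:1](O)O` follow, how high is its barrier, and where does its transition state lie?

Answer: C1 carries two hydroxyl groups and a hydrogen, and it is bonded to C2. C2 has a double bond to nitrogen and a single bond to C4. C4 is double-bonded to C5, and C5 carries a methyl group. In `C[CH:5]([CH:4]=[C:2]=N)[CH:1](O)O` the same C1 sits on C5, and C2 stands between C4 and the nitrogen as the central carbon of a ketenimine. Thus C1-C5 forms and C1-C2 breaks, C2-C4 rises to a double bond and C4-C5 drops to a single bond. The reacting atoms C1, C2, C4 and C5 form a ring of four atoms at the transition state.

From the structures one would expect C1 to migrate across a three-carbon unit, with no easy concerted route open to a saturated carbon. The forecaster pictured C1 hovering over C2, C4 and C5 at the transition state, with its old bond largely gone and its new bond only beginning. The two hydroxyl groups on C1 were expected to lower the barrier by stabilising the departing fragment. The forecaster reasoned that the break of C1-C2 would start everything and that the C1-C5 contact would come only once C1 had drifted across. The forecaster judged the product less stable than the conjugated reactant and expected a late transition state. The two bond changes should be coupled through a single saddle with no intermediate, in one stage.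

For everything that comes next, unless something else is named, an energy here is an electronic energy at B3LYP-D3(BJ)/def2-SVP in the gas phase, and a barrier is counted from the minimum at the reactant end of the path. The bond orders are of Wiberg's kind, in the IAO basis.

The atoms to watch on the climb are C1, C2 and C5. 1% into the stretch of the path in which the bonds change, the electronic energy at B3LYP-D3(BJ)/def2-SVP in the gas phase stands at 40.5 kcal/mol above the minimum at the reactant end of the path; C1-C5 is 2.62 Å long (bond order 0.01), C1-C2 is 1.77 Å long (0.85).

Where does the transition state lie? The transition state lies at 40% of the stretch of the path in which the bonds change.

How high is that saddle? The calculation gives a barrier in electronic energy above the minimum at the reactant end of the path at ωB97M-V/def2-TZVP//B3LYP-D3(BJ)/def2-SVP in the gas phase that comes to 98.2 kcal/mol. Next to it stands a barrier in electronic energy above the minimum at the reactant end of the path at B3LYP-D3(BJ)/def2-SVP in the gas phase that comes to 93.0 kcal/mol. The blind forecast of 50.0 kcal/mol for the barrier in electronic energy above the minimum at the reactant end of the path at B3LYP-D3(BJ)/def2-SVP in the gas phase came out 43.0 kcal/mol too low.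

On the position of the saddle, the blind forecast that the transition state would be late does not hold: the two forming and breaking bonds have made 47% of their change in bond order at the transition state, on average: by that measure (under 40% early, over 60% late) it is central; where it lies on the way, in per cent of the stretch, is another measure.

How do C1-C2 and C1-C5 move along the path? C1-C2 reaches half of its change at 35% of the stretch of the path in which the bonds change, and C1-C5 reaches half of its change at 47% of that stretch. The blind forecast that C1-C2 would change before C1-C5 along the path has the numbers leaning in its favour: they put C1-C2 ahead, though not by enough on every measure for a firm call.

Now the profile as a whole: the forecast that the path would run in one stage holds: the path has a single stage.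

Beyond the saddle, C1 is the atom to watch again, between C2 and C5. 73% into the stretch of the path in which the bonds change, the electronic energy at B3LYP-D3(BJ)/def2-SVP in the gas phase stands at 60.7 kcal/mol above the minimum at the reactant end of the path; C1-C5 is 2.16 Å long (bond order 0.74), C1-C2 is 2.55 Å long (0.04). The point at 73% of that stretch is not the path's end: its energy stands 55.5 kcal/mol above the minimum at the product end of the path. The step has a reaction energy in electronic energy between the minima at the two ends of the path at B3LYP-D3(BJ)/def2-SVP in the gas phase that comes to 5.2 kcal/mol.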